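The reactant side as drawn holds two molecules: an alkene whose double bond joins a terminal methylene carbon to a carbon bearing a methyl group and a nitro group, and a peracid in which an acetyl carbon carries a carbonyl oxygen and a peroxy chain ending in hydrogen. The labelled reaction is `C[C:4]([N+](=O)[O-])=[CH2:5].C[C:6](=[O:2])[O:8][OH:9]>>C[C@:4]1([N+](=O)[O-])[CH2:5][O:9]1.C[C:6]([OH:2])=[O:8]`. C5-O9, C4-O9 and H9-O2 form; O9-H9 and O9-O8 break. In the computed path for the alkene and the peracid, where the path begins and where it ends, the molecules lie side by side in one complex.

In e, and in the order reactant end of the path, transition state, product end, the named atoms bear these IAO charges, at B3LYP-D3(BJ)/def2-SVP: C5 -0.25, -0.13, -0.07; C4 0.09, 0.10, 0.26; O9 -0.35, -0.34, -0.37; H9 0.35, 0.35, 0.35; O8 -0.17, -0.31, -0.48; C6 0.53, 0.52, 0.54; O2 -0.47, -0.48, -0.47.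

O8 is the inner oxygen of the peroxy chain, bonded to the acetyl carbon on one side and to the hydroxyl oxygen on the other, and the largest shift toward negative charge among the named atoms on the way to the transition state is O8's: 0.14 e. C5 is the methylene end of the alkene, next to the carbon that bears the nitro group, and on the way to the transition state C5 has become more positive by 0.12 e: the largest such shift among the named atoms. The larger part of the shift in charge on the named atoms takes place after the transition state.

Once more in the order reactant end of the path, transition state, product end, the bonds that change have these Wiberg orders (IAO basis, at B3LYP-D3(BJ)/def2-SVP): C5-O9 0.00, 0.48, 0.92; C4-O9 0.00, 0.24, 0.97; H9-O2 0.00, 0.17, 0.76; O9-H9 0.76, 0.69, 0.01; O9-O8 0.97, 0.52, 0.00; O8-C6 1.08, 1.28, 1.74; C5-C4 1.87, 1.39, 0.97; C6-O2 1.78, 1.61, 1.14.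

The epoxide ring of the drawn product contains O9, the terminal oxygen of the peracid, which is attached to H9 on the reactant side; among the bonds that form or break the one furthest along at the transition state is C5-O9, which forms, at 52% of its change in bond order; the one least far along is O9-H9, which breaks, at 10%. The Wiberg orders of an atom's own changing bonds, summed at the reactant end of the path, then at the transition state, then at the product end: O8 (O9-O8 and O8-C6): 2.05, 1.80, 1.74, with a value at the transition state that is neither its lowest nor its highest by as much as 0.10; C5 (C5-O9 and C5-C4): 1.87, 1.87, 1.89, with less than 0.10 between the three.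

For the delivery of the peracid oxygen to the nitro-substituted alkene the calculation gives a barrier in electronic energy above the separated molecules at ωB97M-V/def2-TZVP//B3LYP-D3(BJ)/def2-SVP in the gas phase that comes to 30.6 kcal/mol.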